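The labels in `N#Cc1ccc([C@@:7]2(c3ccccc3)[CH2:2][C:6](=O)[O:5]2)cc1>>N#Cc1ccc([C:7](c2ccccc2)=[O:5])cc1.O=[C:6]=[CH2:2]` name the two bonds that have to break, C2-C7 and O5-C6. The step drawn here, read from left to right, is a [2+2] cycloreversion of a beta-lactone to a ketene and a carbonyl compound. The reactant is a cyclic ester whose four-membered ring holds three carbons and one oxygen. C7 is the ring carbon that bears the two aryl groups, a phenyl ring and a benzene ring with a cyano group para to the point of attachment. Its remaining two bonds run to the methylene carbon C2 and to the ring oxygen O5, and the four different groups make C7 the stereocentre of the reactant. C2 carries two hydrogens and is joined on its other side to C6, the carbonyl carbon of the ester group. C6 is in turn bonded to O5, the single-bonded oxygen of that ester. C2-C7 and O5-C6 lie opposite each other in the ring, and breaking them splits it into the pair C7 and O5 and the pair C2 and C6. The product side holds two separate molecules. One is the diaryl ketone `N#Cc1ccc([C:7](=[O:5])c2ccccc2)cc1`, in which O5 is the carbonyl oxygen and C7 has three neighbours, and this molecule has no stereocentre. The other is ketene, `[CH2:2]=[C:6]=O`, a chain of three heavy atoms with C2 as its methylene end and C6 at its centre. No pair of atoms is bonded on the product side that was unbonded in the reactant. C7-O5 rises to a double bond. C2-C6 rises to a double bond as well. Each reaction energy is taken between the separate, relaxed molecules of the two sides; electronic energies in the gas phase are used throughout; the geometries come from B3LYP-D3(BJ)/def2-SVP and stay the same at both levels. At M06-2X/def2-TZVP this step's reaction energy is 23.6 kcal/mol; at ωB97M-V/def2-TZVP it is 25.8 kcal/mol: the reaction energy shifts by +2.2 kcal/mol. Within the class, over 167 counted steps, the same change of level shifts the reaction energy by +1.6 kcal/mol in the median, by +1.0 kcal/mol to +2.1 kcal/mol in eight of ten; this step is among those counted and lies over that span. For a further step of this class, the class's rule gives that step's reaction energy at ωB97M-V/def2-TZVP as the one at M06-2X/def2-TZVP plus 1.6 kcal/mol, with a margin of 0.6 kcal/mol (how far that span reaches from its median); it is the shift's spread that the margin measures: how near either level comes to the true value is another matter. This step by the rule: 23.6 kcal/mol plus 1.6 kcal/mol comes to 25.2 kcal/mol; the value computed at ωB97M-V/def2-TZVP is 25.8 kcal/mol; the two values lie 0.6 kcal/mol apart, inside the margin; since the margin is the span's longer side, a step beyond the end nearer the median can still lie inside it.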